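In the reaction `c1cc(/[CH:7]=[CH:6]\[O:3][CH2:4][CH:5]=[CH2:9])ccn1>>c1cc([C@@H:7]([CH2:9][CH:5]=[CH2:4])[CH:6]=[O:3])ccn1`, a pyridine ring sits on C7, bonded through the ring carbon opposite its nitrogen. C7 carries one hydrogen and is joined by a double bond to C6, which carries one hydrogen and O3; the pyridine ring and O3 are drawn cis across that double bond.

The step drawn here, read from left to right, is a Claisen-type [3,3]-sigmatropic rearrangement of an allyl vinyl or allyl aryl ether, sulfide or amine.

The reactant is an ether in which O3 links C6 to the methylene carbon C4. C4 is bonded to C5, and C5 is joined by a double bond to the methylene end C9. The product is an aldehyde that carries a terminal alkene: C6 is its formyl carbon, with O3 as the carbonyl oxygen. On the product side, C7-C9 is a new bond, and O3-C4 is gone. C6-O3 rises to a double bond, and C4-C5 also rises to a double bond, with C4 now the methylene end of the alkene. C7-C6 drops to a single bond, as does C5-C9. In the product, C7 bears one hydrogen, the pyridine ring, the formyl carbon C6 and the methylene carbon C9. These four different substituents make C7 a stereocentre, drawn with one configuration.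

Both levels are run on one set of geometries, from B3LYP-D3(BJ)/def2-SVP; by reaction energy is meant the difference between the reactant and the product, each at its lowest located minimum; all energies are electronic energies in the gas phase. For this step the calculation gives a reaction energy of -12.7 kcal/mol at M06-2X/def2-TZVP and of -15.6 kcal/mol at ωB97M-V/def2-TZVP; that is a shift of -2.9 kcal/mol. Among the 2,197 steps counted for this class, the shift has its median at -2.6 kcal/mol; -3.4 kcal/mol to -1.4 kcal/mol holds eight of ten; this step is among those counted and lies inside that span. For a further step of this class, the class's rule gives that step's reaction energy at ωB97M-V/def2-TZVP as the one at M06-2X/def2-TZVP less 2.6 kcal/mol; 1.2 kcal/mol is the margin, that span's farthest reach from its median; what the margin covers is the shift's spread among the counted steps, not the error of either level. On this step: -12.7 kcal/mol less 2.6 kcal/mol gives -15.3 kcal/mol; the value computed at ωB97M-V/def2-TZVP is -15.6 kcal/mol, 0.3 kcal/mol away, inside the margin.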